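In `C[C@@:5]1(c2ccncc2)[CH:4]=[CH:2][C:7]1=O>>C/[C:5](c1ccncc1)=[CH:4]/[CH:2]=[C:7]=O`, the reacting atom C5 is a stereocentre of the four-membered ring: it bears a methyl group and a pyridine ring, attached through the carbon opposite the ring nitrogen, and it is bonded within the ring to C4 and C7. Next to it stands C7, the carbonyl carbon, whose oxygen lies outside the ring. C2 and C4 each bear one hydrogen and are joined by the carbon-carbon double bond of the ring. The step drawn here, read from left to right, is an electrocyclic ring opening of a cyclobutenone to a vinylketene. The reactant is the cyclobutenone, and the product is the vinylketene, an open chain. One bond is drawn as breaking: C7-C5, the ring bond between the carbonyl carbon and the stereocentre. No bond forms between atoms that were unconnected. C2-C4 drops to a single bond. C4-C5 rises to a double bond, with the methyl group and C2 drawn on opposite sides of it, and C5 is no longer a stereocentre. C7-C2 rises to a double bond, and C7, doubly bonded to both C2 and its oxygen, is now the ketene carbon. Measured from the minimum at the reactant end of the path, the two barriers share one level, B3LYP-D3(BJ)/def2-SVP in the gas phase, which also gave geometries and harmonic frequencies; in this class one molecule passes through the saddle point. Zero-point energy is what a molecule's vibrations keep at absolute zero; a barrier takes in its change from starting point to saddle point. A correction of -1.8 kcal/mol leads from this step's barrier of 23.4 kcal/mol in electronic energy to 21.6 kcal/mol with zero-point energy. Over 98 counted steps of the class: a median correction of -1.6 kcal/mol, -1.8 kcal/mol to -1.4 kcal/mol for four in five; this step's correction lies at the lower end of that range. A margin of 0.2 kcal/mol around the electronic barrier less 1.6 kcal/mol took in at least four in five of these steps: keep it for a further step. Here: 23.4 kcal/mol less 1.6 kcal/mol leaves 21.8 kcal/mol, against 21.6 kcal/mol computed: 0.2 kcal/mol apart, inside the margin.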